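The 2-furyl member: `CO[B:6](OC)[CH2:4][C:3]#[C:9]c1ccco1.[CH2:2]=[O:8]>>CO[B:6](OC)[O:8][CH2:2][C:9](c1ccco1)=[C:3]=[CH2:4]`. The 2-pyridyl member: `CO[B:6](OC)[CH2:4][C:3]#[C:9]c1ccccn1.[CH2:2]=[O:8]>>CO[B:6](OC)[O:8][CH2:2][C:9](c1ccccn1)=[C:3]=[CH2:4]`.

The pair shown is made of two reactions of a single class: each time, from left to right as drawn, a propargylboration of an aldehyde, in which the far end of the triple bond takes the carbonyl carbon over a ring of six.

Same in both: formaldehyde is the partner, with C2 doubly bonded to O8, and the boron molecule carries its dimethoxyboryl group, B6 with two methoxy groups, on the methylene carbon C4. C4 is joined to C3, and C3 is joined to C9 by a triple bond. On the right-hand side of each reaction stands the combined product: B6 with its methoxy groups now sits on O8, O8 on the methylene carbon C2, C2 on C9, and C9, C3 and C4 make an allene with C4 as its methylene end.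

Bond changes, the same for both members: C9-C2 forms, B6-O8 forms, and C4-B6 breaks. C3-C4 rises to a double bond, C9-C3 drops to a double bond, and O8-C2 drops to a single bond.

Note to self: C2 is the formaldehyde carbon, never a ring position.

The one changed group is the ring on C9. The 2-furyl member has a five-membered ring of four carbons and one oxygen; the 2-pyridyl member has a six-membered ring of five carbons and one nitrogen. Each ring is attached through the carbon next to its oxygen or nitrogen. On the left-hand side the group sits on C9, at the end of the triple bond. On the right-hand side it sits on that same C9, which now carries C2 as well. On both sides, then, the group stands directly on an atom whose bonds change.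

Both reaction energies are defined alike: the difference between the separate, relaxed molecules of the two sides, with the left-hand side subtracted; neither kind of energy has structures of its own: structures and harmonic frequencies are those of B3LYP-D3(BJ)/def2-SVP; the four reaction energies are computed at B3LYP-D3(BJ)/def2-SVP for the gas phase; which member has the lower, that is the more negative, reaction energy is said only for differences above 1.0 kcal/mol; the conditions behind a free energy are an ideal gas at 1 atm for each molecule, and 298.15 K; two molecules end as one in both reactions: translation and rotation are given up for vibration, a loss of entropy that the free energy counts and the electronic energy does not.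

The reaction energies in electronic energy are -51.4 kcal/mol (the 2-furyl member) and -52.9 kcal/mol (the 2-pyridyl member): a difference of 1.5 kcal/mol, and the 2-pyridyl member lies lower.

The 2-furyl member's reaction energy in free energy amounts to -33.9 kcal/mol, the 2-pyridyl member's to -38.0 kcal/mol; the 2-pyridyl member's reaction energy is the lower of the two, by 4.1 kcal/mol.

Run the 2-pyridyl member's reaction forwards and the 2-furyl member's backwards, on paper: the energy of that exchange is the 2-pyridyl member's reaction energy less the 2-furyl member's.

The step from electronic energy to free energy changes the reaction energy of the 2-furyl member by +17.5 kcal/mol and that of the 2-pyridyl member by +14.9 kcal/mol; that takes the difference from -1.5 kcal/mol to -4.1 kcal/mol: a change of 2.6 kcal/mol.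

In this class, where 37 pairs of 41 reactions are counted, 1.0 kcal/mol is the median size of a difference's change, 16.4 kcal/mol that of a reaction energy's shift; in eight pairs out of ten the change is 1.3 kcal/mol or less; ranking is possible in electronic energy for 26 pairs: in free energy the ranking comes out the same in 23, opposite in none, too close to call in 3; the pairs counted for the class include this pair.

For one more pair from the class, the difference in electronic energy is kept as the estimate in free energy, with 1.3 kcal/mol either way covering eight cases out of ten; the ranking is kept in 23 of 26 ranked pairs; a difference changes by 1.0 kcal/mol in the median, a reaction energy on its own shifts by 16.4 kcal/mol: at least twice as much; the counts compare one setting with the other and give no verdict on the harmonic treatment.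

In this pair the difference changes by 2.6 kcal/mol, outside the rule's 1.3 kcal/mol; and the 2-pyridyl member keeps the lower reaction energy from electronic energy to free energy.

How often such an estimate holds was counted on some computed cases of the class; for further cases it may hold less often.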